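One bond to be made and one to be broken join the two sides of `CC[S@@:2](=O)[O:6][CH2:4][C:3]#[C:9]C1CCCC1>>CC[S:2](=O)(=[O:6])[C:9](C1CCCC1)=[C:3]=[CH2:4]`: C9-S2 forms and C4-O6 breaks.

As drawn, from left to right, this step is a [2,3] rearrangement of a propargyl sulfinate to an allenyl sulfone.

What is the molecule on the left? It is `CC[S@@:2](=O)[O:6][CH2:4][C:3]#[C:9]C1CCCC1`, the propargyl sulfinate. S2 carries an ethyl group, a doubly bonded oxygen and O6, and it is drawn as a stereocentre. O6 links S2 to the methylene carbon C4. C4 is bonded to C3, and a triple bond joins C3 to C9, which carries a cyclopentyl ring.

What is the molecule on the right? It is `[CH2:4]=[C:3]=[C:9](C1CCCC1)[S:2](=O)(=[O:6])CC`, the allenyl sulfone. S2 carries the ethyl group, two doubly bonded oxygens and C9, and it is drawn with no stereo mark. The three carbons make a chain of two double bonds, with C4 as a methylene end and C9 bearing both the cyclopentyl ring and the sulfone sulfur.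

How do the other bonds between the reacting atoms differ as drawn? O6-S2 rises to a double bond, and C3-C4 rises to a double bond. C9-C3 is a triple bond on the left and a double bond on the right.

Which ring do the reacting atoms form at the transition state? S2, O6, C4, C3 and C9 make a ring of five atoms.

The comparison is of electronic energies in the gas phase; reaction energies are differences between the reactant and the product, each at its lowest located minimum; the two levels differ in how the energy is computed, not in the structures: the geometries are those of B3LYP-D3(BJ)/def2-SVP.

This step's reaction energy is -0.1 kcal/mol at B3LYP-D3(BJ)/def2-SVP and -11.7 kcal/mol at ωB97M-V/def2-TZVP: a shift of -11.6 kcal/mol.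

For this class (85 counted steps), the shift has a median of -12.5 kcal/mol, eight of ten from -13.7 kcal/mol to -11.4 kcal/mol; not among those counted, this step lies inside that span.

Given a further step of the class, take 12.5 kcal/mol off its reaction energy at B3LYP-D3(BJ)/def2-SVP to estimate the one at ωB97M-V/def2-TZVP, allowing 1.2 kcal/mol (how far that span reaches from its median); the margin tells how well the one level can stand in for the other in this class, not how accurate either is.

On this step: -0.1 kcal/mol less 12.5 kcal/mol gives -12.6 kcal/mol, where ωB97M-V/def2-TZVP gives -11.7 kcal/mol, a gap of 0.9 kcal/mol, inside the margin; without the median shift the two values lie 11.6 kcal/mol apart.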